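Student: How close can one get to the barrier and the transition state of this ring closure from the drawn structures alone?

Let us begin with what the forecaster had on the desk. It saw the reactant `C/[C:2]([N:4]=[CH2:5])=[N:7]\N` and the product `C[C:2]1=[N:4][CH2:5][N:7]1N`, the list of bonds that change, and the method to be used. It saw no number from the calculation.

The structures themselves say this. C5 is a methylene end, doubly bonded to N4. N4 is singly bonded to C2, which carries a methyl group and is doubly bonded to N7. N7 bears an amino group. In the product C5-N7 forms, so a ring of four atoms closes. C5-N4 drops to a single bond, C2-N4 rises to a double bond, and C2-N7 drops to a single bond.

The forecaster reasoned that this would be a four-electron closure of a conjugated chain, with the two ends twisting toward each other. It reasoned that two pi bonds would be traded for one sigma bond and one pi bond inside a small ring, so it expected the barrier to be large. The forecaster judged that the methyl group would be a spectator. It thought that the amino group would make N7 a poorer partner for C5, and it thought that C5 would have nothing to activate it. The forecaster expected the product to lie above the reactant, so it expected a late transition state. It reasoned that the new bond should then already be rather short at that point.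

Now to the calculation, geometry ahead of energy. As to mechanism, the path runs in one stage, and the reacting atoms form a ring of four atoms at the transition state. The calculation gives C5-N7 measuring 1.98 Å at the transition state, set against C5-N7 measuring 1.50 Å at the product end of the path. A word on definitions: the bond orders are of Wiberg's kind, in the IAO basis and the charges are IAO charges, at B3LYP-D3(BJ)/def2-SVP. At the saddle point the calculation gives C5-N7 with a bond order of 0.54 at the transition state and C5-N4 with a bond order of 1.32. Around the other side of the ring it gives C2-N4 with a bond order of 1.48 and C2-N7 with a bond order of 1.34. As a measure of progress, C5-N7 stands at 53% of its change in bond order.

For the energies a convention is needed: what follows is electronic energy at ωB97M-V/def2-TZVP on geometries from B3LYP-D3(BJ)/def2-SVP in the gas phase wherever nothing else is named, with each barrier counted from the minimum at the reactant end of the path. The calculation gives a barrier of 31.2 kcal/mol in electronic energy above the minimum at the reactant end of the path at ωB97M-V/def2-TZVP//B3LYP-D3(BJ)/def2-SVP in the gas phase. For the step from end to end it gives a reaction energy of 9.3 kcal/mol in electronic energy between the minima at the two ends of the path at ωB97M-V/def2-TZVP//B3LYP-D3(BJ)/def2-SVP in the gas phase.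

Now the verdicts, one at a time. On the height of the climb, the blind forecast of 38.0 kcal/mol for the barrier in electronic energy above the minimum at the reactant end of the path at ωB97M-V/def2-TZVP//B3LYP-D3(BJ)/def2-SVP in the gas phase came out 6.8 kcal/mol too high. On the place of the saddle point along the path, the blind forecast that the transition state would be late does not hold: the transition state is central. On the new bond, the blind forecast of 1.95 Å for C5-N7 at the transition state came out 0.03 Å too short, which counts as a hit.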